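The drawn reaction names the bonds at stake: `C[C:2](=[CH2:9])[CH-:6][N+:4]#[C:8]c1cccc(F)c1>>C[C:2]1=[CH:6][N:4]=[C:8](c2cccc(F)c2)[CH2:9]1`. C8-C9 is the one new bond, the bond that closes the ring, and no bond breaks outright. Around it the drawing rearranges what is already there: C2-C9 drops to a single bond, C6-C2 rises to a double bond, and C8-N4, triple in the reactant, stands double in the product. The reactant carries a formal negative charge on C6 and a formal positive charge on N4, and the product carries neither. In the product the ring holds five atoms, C2, C6, N4, C8 and C9, with the methyl group on C2 and the fluorophenyl group on C8.

As drawn, from left to right, this step is a 1,5-electrocyclisation of a C-vinyl nitrile ylide.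

The saddle point and the minima on both sides were optimised at B3LYP-D3(BJ)/def2-SVP, and every remaining level in this discussion is a single point on those structures. Two questions are open for this one case. How high is the barrier to closing C8-C9? And how far does that number differ from one level to the next, with the structures kept as they are?

What follows is electronic energy at B3LYP-D3(BJ)/def2-SVP in the gas phase wherever nothing else is named, with each barrier counted from the reactant at its lowest located minimum. The ring closure from `C=C(C)[CH-][N+]#Cc1cccc(F)c1` faces a barrier of 12.8 kcal/mol above the reactant at its lowest located minimum, in electronic energy at B3LYP-D3(BJ)/def2-SVP in the gas phase. With the dispersion term removed, the calculation arrives at a barrier of 13.9 kcal/mol above the reactant at its lowest located minimum, in electronic energy at B3LYP/def2-SVP//B3LYP-D3(BJ)/def2-SVP in the gas phase. Keeping that term and taking another basis set yields a barrier of 11.8 kcal/mol above the reactant at its lowest located minimum, in electronic energy at B3LYP-D3(BJ)/6-31G(d)//B3LYP-D3(BJ)/def2-SVP in the gas phase. A second functional is then taken with two basis sets. The first of these yields a barrier of 13.1 kcal/mol above the reactant at its lowest located minimum, in electronic energy at M06-2X/6-31G(d)//B3LYP-D3(BJ)/def2-SVP in the gas phase. The second yields a barrier of 13.2 kcal/mol above the reactant at its lowest located minimum, in electronic energy at M06-2X/6-311+G(d,p)//B3LYP-D3(BJ)/def2-SVP in the gas phase. The remaining single point, with a third functional, comes to a barrier of 12.7 kcal/mol above the reactant at its lowest located minimum, in electronic energy at ωB97X-D/def2-SVP//B3LYP-D3(BJ)/def2-SVP in the gas phase.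

The step ends at `CC1=CN=C(c2cccc(F)c2)C1`, and the same sequence of levels can be walked for the energy of the whole step. The starting entry is a reaction energy of -43.0 kcal/mol between the reactant and the product, each at its lowest located minimum, in electronic energy at B3LYP-D3(BJ)/def2-SVP in the gas phase. With the dispersion term removed, the step shows a reaction energy of -42.0 kcal/mol between the reactant and the product, each at its lowest located minimum, in electronic energy at B3LYP/def2-SVP//B3LYP-D3(BJ)/def2-SVP in the gas phase. The other basis set with that term kept shows a reaction energy of -44.9 kcal/mol between the reactant and the product, each at its lowest located minimum, in electronic energy at B3LYP-D3(BJ)/6-31G(d)//B3LYP-D3(BJ)/def2-SVP in the gas phase. The second functional brings a reaction energy of -50.4 kcal/mol between the reactant and the product, each at its lowest located minimum, in electronic energy at M06-2X/6-31G(d)//B3LYP-D3(BJ)/def2-SVP in the gas phase. Its other basis set brings a reaction energy of -47.9 kcal/mol between the reactant and the product, each at its lowest located minimum, in electronic energy at M06-2X/6-311+G(d,p)//B3LYP-D3(BJ)/def2-SVP in the gas phase. The third functional closes the series with a reaction energy of -50.6 kcal/mol between the reactant and the product, each at its lowest located minimum, in electronic energy at ωB97X-D/def2-SVP//B3LYP-D3(BJ)/def2-SVP in the gas phase.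

The barriers can now be set against the level at which the structures were found, one entry at a time. For the dispersion term itself, at B3LYP-D3(BJ)/def2-SVP, in electronic energy, the D3(BJ) dispersion term lowers the barrier, counted from the reactant at its lowest located minimum, by 1.1 kcal/mol. For the other basis set with that term kept, from B3LYP-D3(BJ)/def2-SVP to B3LYP-D3(BJ)/6-31G(d)//B3LYP-D3(BJ)/def2-SVP the barrier, counted from the reactant at its lowest located minimum, moves by 1.0 kcal/mol, which counts as about the same; both barriers are in electronic energy in the gas phase. With the second functional, from B3LYP-D3(BJ)/def2-SVP to M06-2X/6-31G(d)//B3LYP-D3(BJ)/def2-SVP the barrier, counted from the reactant at its lowest located minimum, moves by 0.3 kcal/mol, which counts as about the same; both barriers are in electronic energy in the gas phase. Its other basis set comes next: from B3LYP-D3(BJ)/def2-SVP to M06-2X/6-311+G(d,p)//B3LYP-D3(BJ)/def2-SVP the barrier, counted from the reactant at its lowest located minimum, moves by 0.4 kcal/mol, which counts as about the same; both barriers are in electronic energy in the gas phase. For the third functional, from B3LYP-D3(BJ)/def2-SVP to ωB97X-D/def2-SVP//B3LYP-D3(BJ)/def2-SVP the barrier, counted from the reactant at its lowest located minimum, moves by 0.1 kcal/mol, which counts as about the same; both barriers are in electronic energy in the gas phase.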